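`CC(C)(C)/[CH:4]=[CH:1]/[CH:8]=[CH2:5].FC[CH:7]=[O:2]`

Groups first. A tert-butyl group sits on C4, one end of the diene, and the other end, C5, is a bare methylene. The inner carbons C1 and C8 carry only hydrogen. In the aldehyde the carbonyl carbon C7 carries a fluoromethyl group, and O2 carries nothing further. The step as drawn: `CC(C)(C)/[CH:4]=[CH:1]/[CH:8]=[CH2:5].FC[CH:7]=[O:2]>>CC(C)(C)[C@@H:4]1[CH:1]=[CH:8][CH2:5][C@@H:7](CF)[O:2]1`.

The step drawn here, read from left to right, is a hetero-Diels-Alder reaction of a diene with a heterodienophile.

Reading the two sides against each other, two bonds form: C5-C7 joins the methylene end to the aldehyde carbon, and C4-O2 forms at the carbon bearing the tert-butyl group. C1-C4 drops to a single bond, C5-C8 drops to a single bond, C7-O2 drops to a single bond, and C8-C1 rises to a double bond. The product is a six-membered ring with one oxygen in it, running C4, C1, C8, C5, C7, O2. At the saddle point the reacting atoms form a ring of six atoms, and the shape is exo.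

The saddle point and the minima on both sides were optimised at B3LYP-D3(BJ)/def2-SVP. Each further level below is a single point on those geometries. Open questions for later me: how high is the barrier at the geometry's own level, how far does that number differ at each other level, and what happens to the reaction energy?

Energies are given in electronic energy at B3LYP-D3(BJ)/def2-SVP in the gas phase and a barrier is counted from the separated molecules, unless something else is named. Starting from the geometry's own level, the step has a barrier of 13.8 kcal/mol in electronic energy above the separated molecules at B3LYP-D3(BJ)/def2-SVP in the gas phase. Between the two sides the calculation finds a reaction energy of -30.0 kcal/mol in electronic energy between the separate, relaxed molecules of the two sides at B3LYP-D3(BJ)/def2-SVP in the gas phase.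

Now the single points. What is the barrier on the first? The step comes out with a barrier of 21.9 kcal/mol in electronic energy above the separated molecules at B3LYP/def2-SVP//B3LYP-D3(BJ)/def2-SVP in the gas phase. For the overall step the same single points yield a reaction energy of -21.9 kcal/mol in electronic energy between the separate, relaxed molecules of the two sides at B3LYP/def2-SVP//B3LYP-D3(BJ)/def2-SVP in the gas phase. Now the shift: going from B3LYP-D3(BJ)/def2-SVP to B3LYP/def2-SVP//B3LYP-D3(BJ)/def2-SVP, in electronic energy in the gas phase, raises the barrier, counted from the separated molecules, by 8.1 kcal/mol.

On the next single point, the step has a barrier of 16.2 kcal/mol in electronic energy above the separated molecules at M06-2X/6-31G(d)//B3LYP-D3(BJ)/def2-SVP in the gas phase. The two sides are separated by a reaction energy of -36.4 kcal/mol in electronic energy between the separate, relaxed molecules of the two sides at M06-2X/6-31G(d)//B3LYP-D3(BJ)/def2-SVP in the gas phase. And the shift for this one? Going from B3LYP-D3(BJ)/def2-SVP to M06-2X/6-31G(d)//B3LYP-D3(BJ)/def2-SVP, in electronic energy in the gas phase, raises the barrier, counted from the separated molecules, by 2.4 kcal/mol.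

The last single point on my list puts the step at a barrier of 20.6 kcal/mol in electronic energy above the separated molecules at ωB97X-D/6-311+G(d,p)//B3LYP-D3(BJ)/def2-SVP in the gas phase. Across the whole step it yields a reaction energy of -27.7 kcal/mol in electronic energy between the separate, relaxed molecules of the two sides at ωB97X-D/6-311+G(d,p)//B3LYP-D3(BJ)/def2-SVP in the gas phase. One shift remains to write down: going from B3LYP-D3(BJ)/def2-SVP to ωB97X-D/6-311+G(d,p)//B3LYP-D3(BJ)/def2-SVP, in electronic energy in the gas phase, raises the barrier, counted from the separated molecules, by 6.8 kcal/mol.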